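How high is the barrier to the one real motion in this molecule? That is the question for today, but first comes the drawing: `[n:5]1([CH3:1])nc[cH:8][c:3]1-[c:6]1[c:4]2c(cc(c[cH:7]2)Nc2c3c([nH]n2)cccn3)cc[n:2]1`. A five-membered ring with two adjacent nitrogens, N5 among them, hangs by the single bond C3-C6 on a fused pair of six-membered rings. N2 and C6 sit in the ring of that pair that contains a nitrogen, and C4 is a fusion atom shared by both rings. Out on the all-carbon ring, an amine nitrogen links to a second fused pair, made of a six-membered ring with one nitrogen and a five-membered ring with two. That far arm stays out of today's notes.

The energies and structures are those of a neural network potential named OrbMol v2. No bond forms or breaks along the path, and both ends carry the same drawing. What happens here is the passage of two linked aromatic rings through one plane. Four atoms flank the bond, and they decide the story. Around C3-C6, N5 bears a methyl group, C8 bears a hydrogen, C4 belongs to a fused ring and N2 is bare. Going through the plane brings N5 past N2 and C8 past C4.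

The drawing leaves some things open. How far from the plane do the rings sit at the two ends? How tight do the two edges get in the plane? Does the bond between the rings stretch at the saddle point? Does the ring angle at C6 open up?

Geometry first, point by point. The twist of one ring against the other moves from about 45° through 0° at the transition state to about 45°. At the saddle point the dihedral angle N5-C3-C6-C4 comes to 180°. At the saddle point, where N5 meets N2, H1···N2 is down to 2.54 Å. On the edge where C8 faces C4, the closest contact at the transition state is H8···H7 at 1.74 Å. C3-C6 moves from 1.48 Å before the turn to 1.49 Å in the transition structure and to 1.48 Å after the turn. At the transition state the angle C3-C6-C4 comes to 125°; it is 121° before the turn and 121° after the turn.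

Now for the energies, and one convention to note before any figure. Gas-phase electronic energy is meant, counted from the first minimum, save where noted. The path carries a 5.5 kcal/mol barrier in electronic energy and a barrier of 6.6 kcal/mol in free energy at 298 K, low modes after Grimme. The barrier belongs to a single starting conformer. Does either end sit below the other? The end minus the start is 0.1 kcal/mol in electronic energy, too little to call one the lower. The free energy of the step at 298 K comes to 0.1 kcal/mol.

A note on where these figures come from, for my own use. The potential was built to copy ωB97M-V with def2-TZVPD. One last item for the file concerns the other way through the plane. A second flat form, N5 beside C4, was left out.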